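Exam question: in the step `C[C@:2]1(c2ccc([N+](=O)[O-])cc2)[CH:8]=[CH:6][CH2:7][S:9]1(=O)=O>>C/[C:2](c1ccc([N+](=O)[O-])cc1)=[CH:8]\[CH:6]=[CH2:7].O=[S:9]=O`, which bonds change, and how high is its barrier?

C2 carries a methyl group and a para-nitrophenyl group, and it is also bonded to S9 and to C8, so it bears no hydrogen. Next to it stands C8, a ring carbon with one hydrogen, joined by a double bond to C6, which also has one hydrogen. C7 is a methylene carbon between C6 and S9. S9 carries two oxygens, each by a double bond, and it is bonded to two carbons, C2 and C7. The ring as drawn is five-membered and runs C2, C8, C6, C7, S9. The two carbon-sulfur bonds are unlike as drawn: C2-S9 ends at a carbon with no hydrogen, C7-S9 at a carbon with two. The nitro group stands on the aryl ring para to the carbon bonded to C2, and neither it nor the methyl group has a bond that changes.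

The right side of the arrow gives the change. Sulfur leaves with both its oxygens as `O=[S:9]=O`, and the four ring carbons remain as the open chain C2, C8, C6, C7 of the diene `[CH2:7]=[CH:6]/[CH:8]=[C:2](\C)c1ccc([N+](=O)[O-])cc1`. For that, S9 must give up both its bonds to carbon: C2-S9 breaks and C7-S9 breaks. Two bonds break, and no bond forms between atoms that were unbonded. Along the chain, C2-C8 rises to a double bond, C6-C7 rises to a double bond, and C8-C6 drops to a single bond. C7 ends as a terminal methylene carbon, and C2, a stereocentre on the left of the arrow, ends as an alkene carbon bearing the methyl and para-nitrophenyl groups. In the drawn diene, the methyl group and C6 stand on the same side of the C2-C8 double bond, and the para-nitrophenyl group stands opposite C6.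

No structure was relaxed in a solvent: each number there rests on single points at the gas-phase geometries and is set against the gas phase; energies are electronic, at B3LYP-D3(BJ)/def2-SVP, the barrier counted from the minimum at the reactant end of the path; 0.5 kcal/mol or less counts as about the same. For the loss of sulfur dioxide from this ring, the calculation finds a barrier of 18.1 kcal/mol in the gas phase. For acetonitrile, the conductor-like model raises the barrier by 1.1 kcal/mol; SMD raises it by 1.0 kcal/mol. For toluene, the conductor-like model raises the barrier by 0.7 kcal/mol; SMD raises it by 0.4 kcal/mol: the second counts as about the same as in the gas phase. Acetonitrile and toluene leave the barrier about where the other does, 0.4 kcal/mol apart, both in the conductor-like model. The charges are IAO charges. The labelled atoms are, as drawn, the ring carbons C2, C8, C6 and C7 and the ring sulfur S9: at them C2-S9 and C7-S9 break, C2-C8 and C6-C7 rise to double bonds, and C8-C6 drops to a single bond. Signs aside, the labelled atoms bear 0.63 e less charge at the transition state than at the reactant end of the path. Of every 100 steps computed alike whose labelled atoms bear over 0.10 e less charge, signs aside, at the transition state, acetonitrile in the conductor-like model lowers the barrier in 31, leaves it about the same in 36 and raises it in 33: this step is one of the 33 with the higher barrier; in SMD acetonitrile raises this step's barrier. On the same geometries the more reliable ωB97M-V/def2-TZVP gives this step a gas-phase barrier of 32.6 kcal/mol.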